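Next to the metal sit the groups of this cobalt hydride complex, shown here across the whole step: `[CoH:5]<-1(<-[C-]#[O+])(<-[C-]#[O+])(<-[P:1](c2ccccc2)(c2ccccc2)c2ccccc2)<-[CH2:3]=[CH:2]1[C@H]([C@@H](CN)O)O>>[Co:5](<-[C-]#[O+])(<-[C-]#[O+])(<-[P:1](c1ccccc1)(c1ccccc1)c1ccccc1)[CH2:3][CH2:2][C@@H](O)[C@H](O)CN`. In the starting complex Co5 holds triphenylphosphine and two carbon monoxide ligands. H5 also sits on Co5, and the alkene C2-C3 is held side-on by the metal. C2 carries a chain with two hydroxyl groups, and that chain ends in an aminomethyl group. The change drawn is an insertion of an alkene into a cobalt-hydrogen bond that gives the linear alkyl. The atom to watch is H5, with C2 and C3 moving along with it. C2-H5 forms, and Co5-H5 and Co5-C2 pass into an agostic contact. The coordinates and energies are those of OrbMol v2 (a neural network potential); OrbMol v2 approximates ωB97M-V/def2-TZVPD, and a small network trained at this level on like steps corrected energies and geometries alike.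

The drawing leaves a few things open, so here are my questions. What spin does the complex carry? The complex was taken as a singlet at all three points. Where does P1 stand relative to H5? At the start P1 stands opposite H5 on Co5, and at the end it stands beside H5. How does the alkene lie on the metal? The alkene starts turned across the bond from Co5 to H5 and has not fully lined up at the transition state. What holds H5 once the alkyl has formed? At the end H5 and C2 are held by Co5 in an agostic contact, which the drawing does not show. What about other arrangements around Co5? Forms with the ligands rearranged were not computed. And the rest of the molecule, with its hydroxyl and amine groups? No other reactive group of the molecule was tested.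

Now the three points, beginning with the hydrogen. Co5-H5 moves from 1.46 Å through 1.49 Å in the transition structure to 1.77 Å. C2-H5 runs from 1.64 Å in the transition state to 1.16 Å at the end. Next come the carbons on the metal. Co5-C2 moves from 2.08 Å through 2.09 Å in the transition state to 2.22 Å. Co5-C3 passes from 2.06 Å at the saddle to 1.96 Å at the end. Then the alkene bond itself. C2-C3 stands at 1.41 Å at the saddle, against 1.39 Å at the start and 1.50 Å at the end. Two angles complete my sketch of the moving atoms. The angle Co5-H5-C2 measures 84° in the transition state. The angle C3-Co5-H5 measures 86° at the saddle point.

Last, the energies. Barriers count from the starting form, as gas-phase electronic energy. To get across, the complex has to pass a barrier that comes to 8.0 kcal/mol. A single initial conformer underlies the barrier. Counted from the start, the final form is 1.7 kcal/mol lower. The electronic energies contain no zero-point energy, and a hydrogen moves in this step. The calculation did not choose which carbon ends on cobalt; the drawing set it.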